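`CC1(C)[CH:4]=[CH:1][CH:3]=[CH:9]1.CCOC(=O)[C:2]#[CH:7]`

Two bonds have to be made here, C4-C7 and C9-C2, in `CC1(C)[CH:4]=[CH:1][CH:3]=[CH:9]1.CCOC(=O)[C:2]#[CH:7]>>CCOC(=O)[C:2]1=[CH:7][C@@H:4]2C(C)(C)[C@H:9]1[CH:3]=[CH:1]2`. No bond breaks as drawn, but C4-C1 and C3-C9 each drop to a single bond, C1-C3 rises to a double bond, and the C7-C2 triple bond ends as a double bond. The diene runs C4, C1, C3, C9 in `CC1(C)[CH:4]=[CH:1][CH:3]=[CH:9]1`, and the two alkyne carbons, C2 and C7, belong to `[CH:7]#[C:2]C(=O)OCC`. The ester group stays on C2, C7 keeps its hydrogen, and in the product the carbon with the two methyl groups bridges C4 and C9. As drawn, from left to right, this step is a Diels-Alder reaction with an alkyne as the dienophile. Turning an acyl group about its bond to the alkyne carbon can give more than one saddle point, and only one of them is given here, so its barrier is not shown to be the lowest; in a check of twelve reactions of ester and ketone alkynes (b3lyp-d3bj with def2-svp, three starts each, one group turned) two or three were found, the next about as high as the lowest on ten.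

At the saddle point the reacting atoms form a ring of six atoms. That saddle point and the minima on both sides were optimised at B3LYP-D3(BJ)/def2-SVP in gas phase, and every other level in these notes is a single point on those geometries. How high is the barrier at the geometry's own level? How far does the number differ at each other level, and what happens to the reaction energy? Unless something else is named, an energy here is an electronic energy at B3LYP-D3(BJ)/def2-SVP in the gas phase and a barrier is counted from the separated molecules.

Start at home: the calculation has a barrier that comes to 11.4 kcal/mol above the separated molecules, in electronic energy at B3LYP-D3(BJ)/def2-SVP in the gas phase. The whole step carries a -42.6 kcal/mol reaction energy between the separate, relaxed molecules of the two sides, in electronic energy at B3LYP-D3(BJ)/def2-SVP in the gas phase.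

Now one change at a time. Same basis set, dispersion term switched off, and the saddle point carries a barrier that comes to 21.5 kcal/mol above the separated molecules, in electronic energy at B3LYP/def2-SVP//B3LYP-D3(BJ)/def2-SVP in the gas phase. For the whole step that comes with a -33.8 kcal/mol reaction energy between the separate, relaxed molecules of the two sides, in electronic energy at B3LYP/def2-SVP//B3LYP-D3(BJ)/def2-SVP in the gas phase. As a single shift, at B3LYP-D3(BJ)/def2-SVP, in electronic energy, the D3(BJ) dispersion term lowers the barrier, counted from the separated molecules, by 10.1 kcal/mol.

Next, change the basis set and leave the dispersion term off. That gives a barrier that comes to 20.4 kcal/mol above the separated molecules, in electronic energy at B3LYP/6-31G(d)//B3LYP-D3(BJ)/def2-SVP in the gas phase. The whole step carries a -34.3 kcal/mol reaction energy between the separate, relaxed molecules of the two sides, in electronic energy at B3LYP/6-31G(d)//B3LYP-D3(BJ)/def2-SVP in the gas phase. Against home, with B3LYP-D3(BJ)/def2-SVP as the reference, B3LYP/6-31G(d)//B3LYP-D3(BJ)/def2-SVP gives a barrier, counted from the separated molecules, that is 9.0 kcal/mol higher, in electronic energy in the gas phase.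

Switch the dispersion term back on and keep this basis set. Now the saddle point carries a barrier that comes to 10.3 kcal/mol above the separated molecules, in electronic energy at B3LYP-D3(BJ)/6-31G(d)//B3LYP-D3(BJ)/def2-SVP in the gas phase. The whole step comes with a -43.0 kcal/mol reaction energy between the separate, relaxed molecules of the two sides, in electronic energy at B3LYP-D3(BJ)/6-31G(d)//B3LYP-D3(BJ)/def2-SVP in the gas phase. Against home, with B3LYP-D3(BJ)/def2-SVP as the reference, B3LYP-D3(BJ)/6-31G(d)//B3LYP-D3(BJ)/def2-SVP gives a barrier, counted from the separated molecules, that is 1.1 kcal/mol lower, in electronic energy in the gas phase.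

Two further levels remain, on the same geometries. The first of them has a barrier that comes to 14.6 kcal/mol above the separated molecules, in electronic energy at M06-2X/6-31G(d)//B3LYP-D3(BJ)/def2-SVP in the gas phase. Its step carries a -44.6 kcal/mol reaction energy between the separate, relaxed molecules of the two sides, in electronic energy at M06-2X/6-31G(d)//B3LYP-D3(BJ)/def2-SVP in the gas phase. Note the shift as well: with B3LYP-D3(BJ)/def2-SVP as the reference, M06-2X/6-31G(d)//B3LYP-D3(BJ)/def2-SVP gives a barrier, counted from the separated molecules, that is 3.2 kcal/mol higher, in electronic energy in the gas phase.

The last one has a barrier that comes to 18.1 kcal/mol above the separated molecules, in electronic energy at ωB97M-V/def2-TZVP//B3LYP-D3(BJ)/def2-SVP in the gas phase. Its step carries a -41.9 kcal/mol reaction energy between the separate, relaxed molecules of the two sides, in electronic energy at ωB97M-V/def2-TZVP//B3LYP-D3(BJ)/def2-SVP in the gas phase. And the shift for the notes: with B3LYP-D3(BJ)/def2-SVP as the reference, ωB97M-V/def2-TZVP//B3LYP-D3(BJ)/def2-SVP gives a barrier, counted from the separated molecules, that is 6.7 kcal/mol higher, in electronic energy in the gas phase.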